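Let us begin with what all four paths share. The dipole `COC(=O)[N-:3][N+:5](C)=[CH2:9]` meets the alkene `CO[C:2](C)=[CH2:7]`. On the dipole, N3 carries the methoxycarbonyl group, N5 carries a methyl group, and C9 is a methylene end double-bonded to N5. On the alkene, C2 carries a methyl group and a methoxy group, and C7 is the methylene end. Two new bonds form on every path, one to C9 and one to N3. C9-N5 drops to a single bond, and the carbon-carbon double bond of the alkene drops to a single bond. Each product is a five-membered ring.

The fork lies in which alkene end meets which dipole end. One way is `COC(=O)[N-:3][N+:5](C)=[CH2:9].CO[C:2](C)=[CH2:7]>>COC(=O)[N:3]1[N:5](C)[CH2:9][CH2:7][C@:2]1(C)OC`, in which C9-C7 and N3-C2 form. That puts the substituted carbon C2 on nitrogen. The other way is `COC(=O)[N-:3][N+:5](C)=[CH2:9].CO[C:2](C)=[CH2:7]>>COC(=O)[N:3]1[N:5](C)[CH2:9][C@:2](C)(OC)[CH2:7]1`, in which C9-C2 and N3-C7 form. That puts C2 on carbon, next to C9. Each way comes in an exo and an endo shape, named by the methyl group on C2. Four paths stand on the board: the exo substituted carbon at nitrogen path, the endo substituted carbon at carbon path, the exo substituted carbon at carbon path and the endo substituted carbon at nitrogen path.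

Our bookkeeping goes on the board now: the bond orders are of Wiberg's kind, in the IAO basis and the charges are IAO charges, at B3LYP-D3(BJ)/def2-SVP. How far have the forming bonds come at each saddle point? How high is each barrier? Do the exo and endo shapes of one connection stand apart? Where does charge sit, and what goes with the barrier across the four?

We walk up to the four saddle points. The transition state is early in all four paths. The two forming bonds have made 25% of their change in bond order on average at the transition state of the exo substituted carbon at nitrogen path. Next, the two forming bonds have made 36% of their change in bond order on average at the transition state of the endo substituted carbon at carbon path. Then the two forming bonds have made 35% of their change in bond order on average at the transition state of the exo substituted carbon at carbon path. Finally, the two forming bonds have made 20% of their change in bond order on average at the transition state of the endo substituted carbon at nitrogen path.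

Now the heights of these saddle points. Here the level is ωB97M-V/def2-TZVP//B3LYP-D3(BJ)/def2-SVP in the gas phase, energies are told in electronic energy and a barrier is measured from the separated molecules, save where something else is named. Laid side by side on the board, the four stand in rising order of the barrier in electronic energy above the separated molecules at ωB97M-V/def2-TZVP//B3LYP-D3(BJ)/def2-SVP in the gas phase: the endo substituted carbon at nitrogen path, 6.6 kcal/mol, and the exo substituted carbon at nitrogen path, 7.2 kcal/mol, about the same; the endo substituted carbon at carbon path, 15.3 kcal/mol, and the exo substituted carbon at carbon path, 15.7 kcal/mol, about the same.

What of the two shapes that join C2 to N3? The barrier in electronic energy above the separated molecules at ωB97M-V/def2-TZVP//B3LYP-D3(BJ)/def2-SVP in the gas phase of the exo substituted carbon at nitrogen path and that of the endo substituted carbon at nitrogen path lie 0.6 kcal/mol apart, which counts as about the same. On that pair, the endo substituted carbon at nitrogen path and the exo substituted carbon at nitrogen path lie too close to name a winner. Across the fork, the barrier in electronic energy above the separated molecules at ωB97M-V/def2-TZVP//B3LYP-D3(BJ)/def2-SVP in the gas phase of the endo substituted carbon at carbon path lies 8.7 kcal/mol above that of the endo substituted carbon at nitrogen path. The barrier in electronic energy above the separated molecules at ωB97M-V/def2-TZVP//B3LYP-D3(BJ)/def2-SVP in the gas phase of the exo substituted carbon at carbon path lies 9.1 kcal/mol above that of the endo substituted carbon at nitrogen path.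

Which of the two new bonds has come further on the paths that join C2 to N3? C9-C7 is further along than N3-C2 at the transition state of the exo substituted carbon at nitrogen path, and C9-C7 is further along than N3-C2 at the transition state of the endo substituted carbon at nitrogen path. How even are the two forming bonds at each saddle point? The four stand in rising order of the synchronicity at the transition state: the endo substituted carbon at nitrogen path, 0.59, and the exo substituted carbon at nitrogen path, 0.61, about the same; the exo substituted carbon at carbon path, 0.92, and the endo substituted carbon at carbon path, 0.93, about the same.

We turn to the alkene's substituted carbon. One connection shows a charge of 0.28 e on C2 at the transition state of the exo substituted carbon at nitrogen path and a charge of 0.28 e on C2 at the transition state of the endo substituted carbon at nitrogen path. The other shows a charge of 0.17 e on C2 at the transition state of the endo substituted carbon at carbon path and a charge of 0.16 e on C2 at the transition state of the exo substituted carbon at carbon path. The dipole's carbon end comes next: in rising order of the charge on C9 at the transition state: the endo substituted carbon at carbon path, -0.18 e, and the exo substituted carbon at carbon path, -0.16 e, about the same; the endo substituted carbon at nitrogen path, -0.13 e, and the exo substituted carbon at nitrogen path, -0.12 e, about the same.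

Does the share of bond change at the transition state go along with the barrier?
Among the four paths, in every pair that differs in both, the lower barrier in electronic energy above the separated molecules at ωB97M-V/def2-TZVP//B3LYP-D3(BJ)/def2-SVP in the gas phase goes with the smaller mean share of their change in bond order that the two forming bonds have made at the transition state.
The dipole's nitrogen end comes next: in rising order of the charge on N3 at the transition state: the endo substituted carbon at nitrogen path, -0.39 e, and the exo substituted carbon at nitrogen path, -0.39 e, about the same; the exo substituted carbon at carbon path, -0.30 e, and the endo substituted carbon at carbon path, -0.29 e, about the same.
Does the charge on N3 go along with the barrier?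
Among the four paths, in every pair that differs in both, the lower barrier in electronic energy above the separated molecules at ωB97M-V/def2-TZVP//B3LYP-D3(BJ)/def2-SVP in the gas phase goes with the more negative charge on N3 at the transition state.
Now the two sides of the reaction: in rising order of the reaction energy in electronic energy between the separate, relaxed molecules of the two sides at ωB97M-V/def2-TZVP//B3LYP-D3(BJ)/def2-SVP in the gas phase: the exo substituted carbon at nitrogen path, -49.5 kcal/mol; the endo substituted carbon at nitrogen path, -48.3 kcal/mol; the endo substituted carbon at carbon path, -45.0 kcal/mol, and the exo substituted carbon at carbon path, -44.4 kcal/mol, about the same.
Does the reaction energy go along with the barrier here?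
Among the four paths, in every pair that differs in both, the lower barrier in electronic energy above the separated molecules at ωB97M-V/def2-TZVP//B3LYP-D3(BJ)/def2-SVP in the gas phase goes with the lower reaction energy between the separate, relaxed molecules of the two sides.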